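`C[C:6]#[N+:4][N-:7][C:3](c1ccccc1Cl)=[C:9](C)[CH3:10]`

Read as drawn, this nitrile imine has a methyl group on the nitrile carbon C6, and C6 is joined through N4 to N7. N7 in turn carries C3, which bears a phenyl ring with chlorine ortho to C3 and a double bond to C9. C9 holds two methyl groups, and one of these, C10, carries the hydrogen H10. The reaction is `C[C:6]#[N+:4][N-:7][C:3](c1ccccc1Cl)=[C:9](C)[CH3:10]>>C/[CH:6]=[N:4]/[N:7]=[C:3](/c1ccccc1Cl)[C:9](C)=[CH2:10]`. The step drawn here, read from left to right, is a [1,6] shift of hydrogen from a methyl group, cis to the dipole on the far carbon of the vinyl group, to the nitrile carbon of an N-vinyl nitrile imine, giving an azine. This shift is one of two rival steps of this nitrile imine, and this calculation does not show it to beat the other, ring closure to a 4H-pyrazole.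

Comparing the two drawings, H10-C6 forms and H10-C10 breaks, while C10-C9 rises to a double bond, C3-N7 rises to a double bond, C9-C3 drops to a single bond and N4-C6 drops to a double bond. The saddle point and the minima on both sides were optimised at B3LYP-D3(BJ)/def2-SVP in the gas phase, and every other level in this discussion is a single point on those geometries. How high is the barrier to moving H10 from C10 to C6, and what is the energy of the whole step? How far do those two numbers differ from one level to the next?

Unless the sentence names something else, read every energy as electronic energy at B3LYP-D3(BJ)/def2-SVP in the gas phase and every barrier as measured from the reactant at its lowest located minimum. For the barrier, the calculation gives a 24.1 kcal/mol barrier at B3LYP-D3(BJ)/def2-SVP in the gas phase, in electronic energy, above the reactant at its lowest located minimum. The whole step comes out with a -17.4 kcal/mol reaction energy at B3LYP-D3(BJ)/def2-SVP in the gas phase, in electronic energy, between the reactant and the product, each at its lowest located minimum.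

Taking the single points one functional after another, the computed step has a 24.5 kcal/mol barrier at B3LYP/6-31G(d)//B3LYP-D3(BJ)/def2-SVP in the gas phase, in electronic energy, above the reactant at its lowest located minimum. Its counterpart for the whole step is a -20.3 kcal/mol reaction energy at B3LYP/6-31G(d)//B3LYP-D3(BJ)/def2-SVP in the gas phase, in electronic energy, between the reactant and the product, each at its lowest located minimum. Set against B3LYP-D3(BJ)/def2-SVP, B3LYP/6-31G(d)//B3LYP-D3(BJ)/def2-SVP moves the barrier, counted from the reactant at its lowest located minimum, by 0.4 kcal/mol: the two values count as about the same; both barriers are in electronic energy in the gas phase.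

The next single point delivers a 27.5 kcal/mol barrier at M06-2X/def2-TZVP//B3LYP-D3(BJ)/def2-SVP in the gas phase, in electronic energy, above the reactant at its lowest located minimum. Beside that barrier stands a -22.0 kcal/mol reaction energy at M06-2X/def2-TZVP//B3LYP-D3(BJ)/def2-SVP in the gas phase, in electronic energy, between the reactant and the product, each at its lowest located minimum. Set against B3LYP-D3(BJ)/def2-SVP, M06-2X/def2-TZVP//B3LYP-D3(BJ)/def2-SVP raises the barrier, counted from the reactant at its lowest located minimum, by 3.4 kcal/mol; both barriers are in electronic energy in the gas phase.

The last single point returns a 26.5 kcal/mol barrier at ωB97X-D/def2-TZVP//B3LYP-D3(BJ)/def2-SVP in the gas phase, in electronic energy, above the reactant at its lowest located minimum. With it comes a -21.7 kcal/mol reaction energy at ωB97X-D/def2-TZVP//B3LYP-D3(BJ)/def2-SVP in the gas phase, in electronic energy, between the reactant and the product, each at its lowest located minimum. Set against B3LYP-D3(BJ)/def2-SVP, ωB97X-D/def2-TZVP//B3LYP-D3(BJ)/def2-SVP raises the barrier, counted from the reactant at its lowest located minimum, by 2.4 kcal/mol; both barriers are in electronic energy in the gas phase.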